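`C=[C:5]([CH:3]=O)/[CH:4]=[CH:7]\O`

Student: If I put a hydroxy group on C4 in place of hydrogen, what does that do to this formyl shift?

Tutor: Look at what both reactions share. The reactant of the hydrogen member is `C=[C:5]([CH:3]=O)/[CH:4]=[CH:7]\O`, and that of the hydroxy member is `C=[C:5]([CH:3]=O)/[C:4](O)=[CH:7]\O`. In each, the formyl carbon C3 is bonded to C5 in the reactant and to C7 in the product. The C5-C3 bond breaks and a new bond joins C3 and C7. The C5-C4 bond rises to a double bond, giving the allene of the product, and the C7-C4 bond drops to a single bond. The four reacting atoms C3, C5, C4 and C7 form a ring at the saddle point.

The one change sits on C4. That atom keeps all its neighbours, and it lies between C5, which gives up the formyl group, and C7, which receives it. How high is each barrier? How close does C3 stay to C5 and to C7 at each saddle point? What charge does C7 carry there?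

For the energies, barriers are counted from the reactant as the data set optimised it on its own; unless something else is named they are given in electronic energy, in the gas phase, at B3LYP-D3/TZVP. The energies are the RGD1 data set's own, at B3LYP-D3/TZVP; the set assigned each saddle point to its reaction with a trained classifier and reports no path followed from any of them at a DFT level; bond orders and charges are ours, at B3LYP-D3(BJ)/def2-SVP on the data set's geometries. The calculation gives this for the barriers: going from the hydrogen member to the hydroxy member lowers the barrier in electronic energy at B3LYP-D3/TZVP in the gas phase (above the reactant as the data set optimised it on its own) by 4.7 kcal/mol, from 75.6 kcal/mol to 70.9 kcal/mol.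

Now the two saddle points, and a note on terms: bond orders are Wiberg bond orders in the IAO basis and charges are IAO charges, at B3LYP-D3(BJ)/def2-SVP on the data set's geometries. C5 is a neighbour of the varied position, and the bond to ask about is the breaking one: C5-C3 at the transition state of the hydrogen member, 2.09 Å, is longer than that bond at the transition state of the hydroxy member, 1.98 Å. C7 is the other neighbour, and for the forming bond the calculation finds that C7-C3 at the transition state of the hydroxy member, 1.96 Å, is shorter than C3-C7 at the transition state of the hydrogen member, 2.08 Å. Within each member the two distances can be set side by side: C3-C7 at the transition state of the hydrogen member, 2.08 Å, and C5-C3, 2.09 Å, are about the same, and C7-C3 at the transition state of the hydroxy member, 1.96 Å, and C5-C3, 1.98 Å, are about the same. On how far the bonds have changed, C5-C3 is further along than C3-C7 at the transition state of the hydrogen member, and the transition state is central in both members. On charges, the charge on C7 at the transition state of the hydrogen member, 0.03 e, is more positive than that at the transition state of the hydroxy member, -0.02 e, while the two members are about the same in the charge on C3 and the charge on C5, all at the transition state. For the product side the calculation finds that the reaction energy in electronic energy at B3LYP-D3/TZVP in the gas phase (between the molecules of the two sides, each as the data set optimised it on its own) for the hydrogen member, 20.6 kcal/mol, is higher than that for the hydroxy member, 18.0 kcal/mol.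

Which distance at the transition state goes with the barrier in this pair?

In this pair the lower barrier in electronic energy at B3LYP-D3/TZVP in the gas phase goes with the shorter C5-C3 distance at the transition state.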